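A: Here is the whole step. `[Au+:5]<-1(<-[C:3](#[C:2]1C)c1ccc(OCCCc2c(oc3c(c2=O)cccc3)O)cc1[NH2:4])<-[P:1](c1ccccc1)(C)C>>[Au:5]([C:3]1=[C:2](C)[NH2+:4]c2cc(OCCCc3c(O)oc4c(c3=O)cccc4)ccc12)<-[P:1](C)(C)c1ccccc1`

B: I'll start at the far end. There is a benzopyranone, with a ring carbonyl and a hydroxyl on the carbon beside the ring oxygen. The carbon between those two groups carries a propyl chain.

A: The chain ends in an ether oxygen on a benzene ring. That ring holds the amine N4 and, on the neighbouring ring carbon, the alkyne carbon C3.

B: C3 is triply bonded to C2, and C2 bears a methyl group. Both alkyne carbons lend electrons to Au5, the metal at this end of the drawing. At the start Au5 bears dimethylphenylphosphine.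

A: The step is the attack of an ortho heteroatom on an aryl alkyne bound to gold.

B: By the drawing, C2-N4 forms, and Au5-C2 breaks. In the end drawing, C3 holds Au5, N4 is an ammonium, and a new ring joins C2, C3, N4 and the adjacent arene carbons.

A: Both geometries and energies stem from the neural network potential OrbMol v2.

B: How far has N4 travelled at the saddle point?

A: At the saddle point C2-N4 is 2.32 Å, in the second minimum 1.52 Å.

B: Does the metal let go of C2 early?

A: Au5-C2 stands at 2.73 Å in the transition structure, against 2.25 Å in the first minimum and 3.06 Å in the second minimum.

B: And where does the metal settle?

A: Au5-C3 stands at 2.11 Å at the saddle, against 2.35 Å in the first minimum and 2.07 Å in the second minimum. The angle Au5-C3-C2 is 70° in the first minimum, 105° at the saddle and 127° in the second minimum.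

B: What happens to the alkyne bond?

A: C3-C2 comes to 1.26 Å at the saddle point, against 1.23 Å in the first minimum and 1.33 Å in the second minimum.

B: Does the phosphine axis at the metal move?

A: The angle P1-Au5-C3 moves from 176° at the saddle to 179° in the second minimum.

B: What does the step cost?

A: OrbMol v2 approximates ωB97M-V/def2-TZVPD; a small network trained at this level on like steps corrected its electronic energies.

B: Zero-point energy is left out of the electronic energies.

A: Numbers mean gas-phase electronic energy, counted from the starting minimum. The step faces a barrier that comes to 16.5 kcal/mol.

B: The barrier belongs to a single initial conformer.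

A: The step ends 4.6 kcal/mol below its start. That leaves a barrier of 21.1 kcal/mol for the way back.

B: The complex holds a single positive charge overall, and no counterion was included.

A: The earlier and later steps of the cycle were not computed.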